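In the reaction as drawn, `CC(=O)[C:4](C(C)=O)=[S+:1][O-:7].CS[CH:2]=[CH2:5]>>CS[C@H:2]1[C:4](C(C)=O)(C(C)=O)[S:1][O:7][CH2:5]1`, two acetyl groups sit on C4 and a methylthio group sits on C2, while C5 is an unsubstituted methylene end and O7 is bonded to S1. Partner A is `CC(=O)[C:4](=[S+:1][O-:7])C(C)=O`, which bears S1, C4 and O7, and partner B is `[CH2:5]=[CH:2]SC`, which bears C2 and C5. The step drawn here, read from left to right, is a 1,3-dipolar cycloaddition of a sulfine (a thiocarbonyl oxide) to an alkene.

Two bonds have to form: C4-C2 joins the two substituted carbons, and O7-C5 joins the oxygen to the methylene end. A five-membered ring closes, with S1, C4, C2, C5 and O7 in it. C4 keeps both acetyl groups and now stands in the ring beside the sulfur, and C2 keeps its methylthio group. In the same step C4-S1 drops to a single bond, and C2-C5 drops to a single bond. Do the two new bonds grow at one pace, or does one of them run ahead? Which partner gives electrons to the other? And how high is the climb?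

The bond orders are of Wiberg's kind, in the IAO basis and the charges are IAO charges, at B3LYP-D3(BJ)/def2-SVP. The optimised transition state, in which the reacting atoms form a ring of five atoms in the endo arrangement of the methylthio group, has lengths of 2.62 Å for C4-C2 and 1.81 Å for O7-C5 at the transition state. The path ends with C4-C2 at 1.55 Å at the product end of the path and O7-C5 at 1.43 Å. How far has each new bond come? In the calculation, C4-C2 stands at 19% of its change in bond order at the transition state, and O7-C5 stands at 55% of its change in bond order. Along the path C4-C2 lags behind O7-C5. The saddle point has a single imaginary frequency of 503i cm-1, and of the stretching of the two forming bonds in the imaginary mode, O7-C5 makes up 93%. On average the two forming bonds stand at 37% of their change in bond order at the transition state, and this is an early transition state.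

What of the bonds in the ring that give up order? The same structure has a bond order of 1.18 for C4-S1 at the transition state, a bond order of 1.35 for C2-C5 and a bond order of 1.05 for S1-O7. Along the path the bonds change in one stage.

Now the electrons. Partner B has given up 0.39 e of charge at the transition state.

Energies enter at this point. What follows is electronic energy at ωB97X-D/def2-TZVP on geometries from B3LYP-D3(BJ)/def2-SVP in the gas phase, with each barrier counted from the complex of the two partners, wherever nothing else is named. The frontier orbitals of the two partners offer two pairings, and the gap from the HOMO of partner A to the LUMO of partner B at B3LYP-D3(BJ)/def2-SVP, 7.7 eV, is larger than the gap from the HOMO of partner B to the LUMO of partner A at B3LYP-D3(BJ)/def2-SVP, 2.0 eV.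

The climb to the saddle point comes out as a barrier of 29.2 kcal/mol above the complex of the two partners, in electronic energy at ωB97X-D/def2-TZVP//B3LYP-D3(BJ)/def2-SVP in the gas phase. The step ends in the closed ring, with a reaction energy that comes to -22.8 kcal/mol between the minima at the two ends of the path, in electronic energy at ωB97X-D/def2-TZVP//B3LYP-D3(BJ)/def2-SVP in the gas phase.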